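Start with what sits at the reacting atoms in this drawing, `C[C:3](=O)[O:9][C:2](O)=[C:7]=O>>C[C:3](=O)[C:7](=O)[C:2](O)=[O:9]`: C3 is the carbonyl carbon of an acetyl group, O9 is the ester oxygen that links it to C2, and C2 bears a hydroxyl group and a double bond to C7. Sorted by what happens to the bonds, this step stands with steps that start from one molecule, from a public data set, recomputed at one level, in which likewise a carbon-carbon bond forms, a carbon-oxygen bond breaks, a carbon-oxygen single bond becomes a double bond and a carbon-carbon double bond becomes a single bond. The class takes in which changing bonds share an atom and leaves out all else in a structure; in size the members go up to 10 non-hydrogen atoms.

What is the reactant, then? It is a ketene: C7 is the central carbon of the unit, doubly bonded to C2 on one side and to its own oxygen on the other, and it carries nothing else. Its far carbon, C2, holds two oxygen groups, the hydroxyl group and the acetate group attached through O9. Which bonds change? You can read all four off the labels. C3-O9 breaks and the new bond C3-C7 forms, in the same step. C2-O9 rises to a double bond, and C2-C7 drops to a single bond. Which atoms take part in the ring? At the saddle point, C3, O9, C2 and C7 form a ring of four atoms. And what do you have in the product? You have a chain of three carbonyl carbons: C3 is an acetyl carbon now bonded to C7, C7 is a ketone carbon, and C2, with O9 as its carbonyl oxygen and its hydroxyl group, is a carboxylic acid carbon.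

One level throughout, B3LYP-D3(BJ)/def2-SVP, gas phase, geometries and harmonic frequencies included; in this class one molecule passes through the saddle point; each barrier is taken from the minimum at the reactant end of the path. Zero-point energy is what a molecule's vibrations keep at absolute zero; a barrier takes in its change from starting point to saddle point. This step's barrier: 25.7 kcal/mol in electronic energy, 24.4 kcal/mol with zero-point energy; the correction is -1.3 kcal/mol. 79 steps counted for the class: a median correction of -2.3 kcal/mol, four in five between -3.1 kcal/mol and -1.4 kcal/mol; this step's correction lies over that range. To estimate a further step of this class, take 2.3 kcal/mol off its electronic barrier and expect to be within 0.9 kcal/mol, as for at least four in five counted steps. The rule's answer for this step is 23.4 kcal/mol, the calculated barrier 24.4 kcal/mol; they part by 1.0 kcal/mol: outside the margin.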